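A: The forecaster saw only the structures, the bonds that change, the level and the medium, and it saw no number from the calculation. The step as drawn is `C[C:8]1(C)[S:6][CH:7]=[CH:1][CH:3]=[C:4]1[N+](=O)[O-]>>C[C:8](C)=[C:4]([N+](=O)[O-])/[CH:3]=[CH:1]\[CH:7]=[S:6]`.

B: What can anyone read off that drawing?

A: A six-membered ring holds S6, C7, C1, C3, C4 and C8. Sulfur is joined to C7 and to C8. C8 carries two methyl groups, C4 carries the nitro group, and C7, C1 and C3 each carry one hydrogen. S6-C8 breaks, and no bond forms.

B: And the remaining bonds of the ring?

A: S6-C7 rises to a double bond, and so does C8-C4. C3-C1 also rises to a double bond. C4-C3 and C1-C7 each drop to a single bond. The nitro group stays on C4 on both sides of the arrow.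

B: Give the step its name.

A: The step drawn here, read from left to right, is a six-electron ring opening of a 2H-thiopyran, in which the bond from sulfur to the saturated ring carbon breaks, to an open-chain thiocarbonyl compound with a cis middle double bond.

B: Which groups did the forecaster weigh?

A: The forecaster reasoned that the methyl groups on C8 and the nitro group on C4 would raise the energy of the ring and loosen the bond to sulfur. It thought the nitro group would polarize the breaking bond, and that the two methyl groups would stabilize the positive end at C8.

B: What stood against those helps?

A: The forecaster argued that a thiocarbonyl end would be costly, with a weak and poorly overlapping pi bond. It expected the open form to lie higher in energy than the ring.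

B: Where did that leave the saddle point?

A: The forecaster concluded that the saddle point should resemble the product, with S6-C8 stretched and the new pi bonds partly formed. It guessed a figure for the barrier and a figure for S6-C8 at that point, and it expected a late transition state.

B: Now the calculation. How high is the climb?

A: Unless the sentence names something else, read every energy as electronic energy at ωB97M-V/def2-TZVP on geometries from B3LYP-D3(BJ)/def2-SVP in the gas phase and every barrier as measured from the minimum at the reactant end of the path. The ring opening comes out with a 30.5 kcal/mol barrier at ωB97M-V/def2-TZVP//B3LYP-D3(BJ)/def2-SVP in the gas phase, in electronic energy, above the minimum at the reactant end of the path. The blind forecast of 32.0 kcal/mol for the barrier in electronic energy above the minimum at the reactant end of the path at ωB97M-V/def2-TZVP//B3LYP-D3(BJ)/def2-SVP in the gas phase proved 1.5 kcal/mol too high, which counts as a hit.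

B: What does the whole step cost?

A: The step carries a 25.1 kcal/mol reaction energy at ωB97M-V/def2-TZVP//B3LYP-D3(BJ)/def2-SVP in the gas phase, in electronic energy, between the minima at the two ends of the path.

B: Now the geometry. What happens to the breaking bond?

A: The path runs from S6-C8 at 1.88 Å at the reactant end of the path to S6-C8 at 2.71 Å at the transition state. The forecast of 2.28 Å for S6-C8 proved 0.43 Å too short.

B: What do the other bonds look like at that point?

A: By bond order is meant the Wiberg bond order in the IAO basis, by charge the IAO charge, at B3LYP-D3(BJ)/def2-SVP. The saddle point shows S6-C8 with a bond order of 0.23 at the transition state, S6-C7 with a bond order of 1.65 and C8-C4 with a bond order of 1.44. Along the chain stand C3-C1 with a bond order of 1.56, C4-C3 with a bond order of 1.22 and C1-C7 with a bond order of 1.28.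

B: How far has the breaking bond come?

A: S6-C8 has covered 77% of the way to its product bond order. Along the path the bonds change in one stage. The blind forecast that the transition state would be late holds: the saddle point is late.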